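A: Read the left side of `Clc1ccc([C:4](=[O:6])[CH2:1][B:7]2OCCCO2)cc1>>Clc1ccc([C:4]([O:6][B:7]2OCCCO2)=[CH2:1])cc1`. C4 is the carbonyl carbon. It carries O6, the 4-chlorophenyl group and C1, and C1 carries B7 in its ring with two oxygens.

B: And the other member?

A: `[O:6]=[C:4]([CH2:1][B:7]1OCCCO1)c1c(F)c(F)c(F)c(F)c1F` has the same skeleton with one change: pentafluorophenyl stands on C4 in place of 4-chlorophenyl. The group sits on the central carbon of the C1-C4-O6 unit, next to both atoms that trade boron.

B: Which bonds must change as drawn?

A: B7-C1 breaks and B7-O6 forms, so boron moves from carbon to oxygen. C1-C4 rises to a double bond and C4-O6 drops to a single bond. C4 keeps its three neighbours through the shift, and the ring on boron rides along unchanged.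

B: What would one expect from those structures alone?

A: The forecaster reasoned that negative charge would build on the C1-C4-O6 unit at the transition state. It reasoned that the pentafluorophenyl group should take up that charge far better than the 4-chlorophenyl group. The forecaster thought the fluorines would make O6 a weaker base, but it judged the charge effect to weigh more. The forecaster expected the pentafluorophenyl member to have the lower barrier, and it expected the opposing effects to trim the gap.

B: Now the barriers.

A: Energies are given in electronic energy at ωB97M-V/def2-TZVP//B3LYP-D3(BJ)/def2-SVP in the gas phase and a barrier is counted from the reactant at its lowest located minimum, unless something else is named. The blind forecast that the pentafluorophenyl member would have the lower barrier does not hold: the barrier in electronic energy above the reactant at its lowest located minimum at ωB97M-V/def2-TZVP//B3LYP-D3(BJ)/def2-SVP in the gas phase for the pentafluorophenyl member, 29.4 kcal/mol, is higher than that for the 4-chlorophenyl member, 25.8 kcal/mol.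

B: And from one member to the other?

A: The barrier in electronic energy above the reactant at its lowest located minimum at ωB97M-V/def2-TZVP//B3LYP-D3(BJ)/def2-SVP in the gas phase of the pentafluorophenyl member lies 3.6 kcal/mol above that of the 4-chlorophenyl member. The blind forecast of 2.0 kcal/mol for the gap by which the pentafluorophenyl member would lie below the other, both barriers taken in electronic energy above the reactant at its lowest located minimum at ωB97M-V/def2-TZVP//B3LYP-D3(BJ)/def2-SVP in the gas phase, came out 5.6 kcal/mol too large.

B: Let us look inside each transition state, at the two bonds to boron. What do they do in the 4-chlorophenyl member?

A: By bond order is meant the Wiberg bond order in the IAO basis, by charge the IAO charge, at B3LYP-D3(BJ)/def2-SVP. At the transition state of the 4-chlorophenyl member, B7-C1 is less advanced than B7-O6.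

B: And with pentafluorophenyl on C4?

A: At the transition state of the pentafluorophenyl member, B7-O6 is further along than B7-C1.

B: Set the pair side by side. How far has each bond to boron come, and what charges sit on B7, C1 and O6?

A: The two members are about the same in the share of its change in bond order that B7-O6 has made, the share of its change in bond order that B7-C1 has made, the charge on B7, the charge on C1 and the charge on O6, all at the transition state.

B: Where on the path does the saddle point sit?

A: The transition state is central in both members.

B: Where does each step end?

A: The reaction energy in electronic energy between the reactant and the product, each at its lowest located minimum at ωB97M-V/def2-TZVP//B3LYP-D3(BJ)/def2-SVP in the gas phase for the 4-chlorophenyl member, -9.1 kcal/mol, is higher than that for the pentafluorophenyl member, -10.7 kcal/mol.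

B: And the barriers at the level used for the geometries?

A: The barrier in electronic energy above the reactant at its lowest located minimum at B3LYP-D3(BJ)/def2-SVP in the gas phase for the pentafluorophenyl member, 30.3 kcal/mol, is higher than that for the 4-chlorophenyl member, 27.2 kcal/mol.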